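A careful reader starts by asking what the drawing itself demands: `C[O:9][C@@H:4](C)/[CH:7]=[C:8](/C)O>>C[O:9][C@@:8](C)(O)/[CH:7]=[CH:4]/C`.

The forecaster pictured a shift of the methoxy group across three carbons. What can be checked on the drawing comes next. O9 stands on C4, which also carries a methyl group. C7 links C4 to C8, and C8 carries a methyl group and a hydroxyl group. On the product side O9 stands on C8, beside that hydroxyl group and that methyl group. Read from the two structures, C4-O9 breaks, C8-O9 forms, C8-C7 drops to a single bond and C4-C7 rises to a double bond. Three questions remain open: how high the barrier stands, how long the two carbon-oxygen contacts are at the saddle point, and how far along the path that saddle point lies.

The forecaster judged a concerted shift of a single atom across three carbons to be disfavoured. It reasoned that positive charge would build on the allyl fragment as C4-O9 stretched. The lone pair of the hydroxyl oxygen on C8 should spread onto that fragment and ease the barrier. The departing methoxy fragment should still be a poor leaving group without solvent, and the forecaster judged the barrier from these two effects. The oxygen was thought to bridge C4 and C8 roughly symmetrically. The forecaster expected the two partial bonds to be nearly equal. It reasoned that C8-O9 would be slightly the longer of the pair because C8 would accommodate the positive charge better. The forecaster reasoned that trading one carbon-oxygen single bond for another would leave the reaction roughly thermoneutral, and it concluded that the transition state should sit centrally between the two ends.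

Now each claim needs its number, and any energy needs a stated convention. What follows is electronic energy at ωB97M-V/def2-TZVP on geometries from B3LYP-D3(BJ)/def2-SVP in the gas phase wherever nothing else is named, with each barrier counted from the minimum at the reactant end of the path. How far apart do the two ends of the path lie? Between them stands a reaction energy of -3.8 kcal/mol in electronic energy between the minima at the two ends of the path at ωB97M-V/def2-TZVP//B3LYP-D3(BJ)/def2-SVP in the gas phase. At this level the reaction is somewhat more downhill than the roughly thermoneutral one that the forecaster expected. And how hard is the passage from the reactant? For this shift the calculation gives a barrier of 62.2 kcal/mol in electronic energy above the minimum at the reactant end of the path at ωB97M-V/def2-TZVP//B3LYP-D3(BJ)/def2-SVP in the gas phase. The blind forecast of 40.0 kcal/mol for the barrier in electronic energy above the minimum at the reactant end of the path at ωB97M-V/def2-TZVP//B3LYP-D3(BJ)/def2-SVP in the gas phase lies 22.2 kcal/mol under the calculated value.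

Next come the contacts, taken one at a time. Where does the forming bond end up? The optimised product has C8-O9 at 1.42 Å at the product end of the path. At the saddle point the structure has C8-O9 at 2.27 Å at the transition state. The forecast of 2.30 Å for C8-O9 is 0.03 Å longer than the calculated value and counts as a hit. The breaking bond deserves the same scrutiny, starting from its origin. The reactant has C4-O9 at 1.43 Å at the reactant end of the path. The saddle point has C4-O9 at 2.21 Å at the transition state. The forecast of 2.22 Å for C4-O9 is 0.01 Å longer than the calculated value and counts as a hit. Set side by side, C4-O9 at the transition state, 2.21 Å, is shorter than C8-O9, 2.27 Å.

Distances alone give no measure of progress, so the remaining question needs a second quantity, and that quantity needs a definition. By bond order is meant the Wiberg bond order in the IAO basis, by charge the IAO charge, at B3LYP-D3(BJ)/def2-SVP. The two carbon-oxygen contacts carry a bond order of 0.26 for C8-O9 at the transition state and a bond order of 0.33 for C4-O9. Along the carbon chain the same structure carries a bond order of 1.34 for C8-C7 and a bond order of 1.46 for C4-C7. How much of each change is done at that point? C8-O9 has made 26% of its change in bond order, and C4-O9 has made 66% of its change in bond order. At the transition state, C4-O9 is further along than C8-O9. Is there any intermediate stop on the way? The path runs in one stage. On average the two forming and breaking bonds stand at 46% of their change in bond order at the transition state. As for the position of the saddle point on the path, the blind forecast that the transition state would be central holds: this is a central transition state.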